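Look at the board with me and start from what is drawn: `COC(=O)[C:9]#[N+:4][S-:3].C[CH:5]=[O:7]>>COC(=O)[C:9]1=[N:4][S:3][O:7][C@@H:5]1C`. One partner on the left has a chain of three atoms, C9, N4 and S3. S3 stands at the end of that chain and bears a negative formal charge. Its neighbour N4 bears a positive formal charge. C9, at the other end, carries the ester group, so a carbonyl group stands right beside that carbon. The other partner is an aldehyde: C5 carries a methyl group and a hydrogen, and O7 is double-bonded to C5 and has nothing else on it. On the right, C9 still carries the ester group, and C5 still carries its methyl group and its hydrogen.

The step drawn here, read from left to right, is a 1,3-dipolar cycloaddition of a nitrile sulfide to a carbonyl group. This way round is one of two ways in which these two partners could add; calculation alone does not settle which way such partners take in an experiment.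

Now list what has to change. C9-C5 forms, and S3-O7 forms. These two new bonds tie the two ends of the chain to the two atoms of the aldehyde's carbonyl group. C5-O7 drops to a single bond. C9-N4 is drawn triple on the left and double on the right. Count round the product and you find a ring of five atoms.

You now have the whole change in your head, and you can walk the path from the reactant end. Two conventions for the walk: energies are given in electronic energy at B3LYP-D3(BJ)/def2-SVP in the gas phase and a barrier is counted from the complex of the two partners, unless something else is named. Also, the bond orders are of Wiberg's kind, in the IAO basis.

Take C9-C5 and S3-O7 as the two bonds to watch, and look at them here: 26% into the stretch of the path in which the bonds change, the electronic energy at B3LYP-D3(BJ)/def2-SVP in the gas phase stands at 15.9 kcal/mol above the complex of the two partners; C9-C5 is 2.26 Å long (bond order 0.17), S3-O7 is 2.61 Å long (0.11).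

Where does the transition state lie? The transition state comes at 47% of the stretch of the path in which the bonds change.

How high is it? The calculation gives a barrier that comes to 20.1 kcal/mol above the complex of the two partners, in electronic energy at B3LYP-D3(BJ)/def2-SVP in the gas phase. Right beside it stands a barrier that comes to 22.4 kcal/mol above the complex of the two partners, in electronic energy at ωB97M-V/def2-TZVP//B3LYP-D3(BJ)/def2-SVP in the gas phase.

And how far have the forming bonds come in bond order at that saddle point? The two forming bonds have made 38% of their change in bond order at the transition state, on average: by that measure (under 40% early, over 60% late) it is early; where it lies on the way, in per cent of the stretch, is another measure. The path runs in one stage.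

Turn once more to C9-C5 and S3-O7: 100% into the stretch of the path in which the bonds change, the electronic energy at B3LYP-D3(BJ)/def2-SVP in the gas phase stands at 5.4 kcal/mol below the complex of the two partners; C9-C5 is 1.55 Å long (bond order 0.95), S3-O7 is 1.91 Å long (0.78).

At 100% of that stretch the path is not yet at its end: the energy there lies 6.0 kcal/mol above the minimum at the product end of the path. In the calculation the step has a reaction energy that comes to -11.4 kcal/mol between the minima at the two ends of the path, in electronic energy at B3LYP-D3(BJ)/def2-SVP in the gas phase. On the same geometries the more reliable ωB97M-V/def2-TZVP gives this step a reaction energy of -25.3 kcal/mol.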